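Which groups sit on the atoms that react in `C[c:9]1[n:2][cH:6][cH:1][n:11][n:7]1.O=[N+]([O-])[CH:5]=[CH2:10]>>C[C@:9]12[N:2]=[CH:6][C@H:1]([N:11]=[N:7]1)[CH2:10][C@H:5]2[N+](=O)[O-]`? In the ring molecule a methyl group stands on C9, and C9 lies between two ring nitrogens, N2 and N7. C1, at the opposite corner of the ring, carries a hydrogen and lies between C6 and N11. On the alkene, C5 bears the nitro group and one hydrogen, and C10 is a methylene end.

What does the ring consist of? It has six atoms, three of them nitrogen, and the order around it is C9, N2, C6, C1, N11, N7. N7 and N11 are bonded to each other, and so are C6 and C1.

Which new bonds form? C9-C5 forms, linking the carbon with the methyl group to the carbon with the nitro group. C1-C10 forms in the same step. Two bonds form and no bond breaks as drawn.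

What becomes of the bonds already there? C5-C10 drops to a single bond. N7-N11 rises to a double bond, and N2-C6 rises to a double bond. C9-N7, C9-N2, N11-C1 and C6-C1 each drop to a single bond.

What does the product look like? C9 now has four single bonds, to the methyl group, N2, N7 and C5. C1 has four as well, to its hydrogen, C6, N11 and C10. These two carbons are bridgeheads, joined by three bridges of two atoms each: N2 and C6, N7 and N11, C5 and C10. The nitro group stays on C5, which is now the neighbour of C9.

How high is the barrier to forming C9-C5 and C1-C10?

Each number in a solvent rests on single points at the gas-phase geometries, in electronic energy at B3LYP-D3(BJ)/def2-SVP, and is set against the gas phase; the barrier is counted from the complex of the two partners; up to 0.5 kcal/mol counts as about the same. The calculation finds a barrier of 21.0 kcal/mol in the gas phase for this step. In acetonitrile the conductor-like model lowers the barrier by 0.3 kcal/mol and SMD leaves it unchanged to the tenth of a kcal/mol: both count as about the same as in the gas phase. In toluene the conductor-like model lowers the barrier by 0.1 kcal/mol and SMD raises it by 0.6 kcal/mol: the first counts as about the same as in the gas phase. Between the two solvents in the conductor-like model the barrier differs by 0.2 kcal/mol, which counts as about the same.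

Charges are IAO charges. The labelled atoms are C9, N2, C6, C1, N11 and N7 of the ring and C5 and C10 of the alkene, and at them, as drawn, C9-C5 and C1-C10 form, C5-C10 drops to a single bond, N7-N11 and N2-C6 rise to double bonds, and C9-N7, C9-N2, N11-C1 and C6-C1 drop to single bonds. Signs aside, the labelled atoms bear about as much charge at the transition state as at the reactant end of the path. Of every 100 steps computed alike whose labelled atoms bear about as much charge, signs aside, at the transition state, acetonitrile in the conductor-like model lowers the barrier in 51, leaves it about the same in 33 and raises it in 16: this step is one of the 33 with about the same barrier; in SMD acetonitrile leaves this step's barrier about the same.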